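Nothing has moved yet, so the drawing is all there is to go on. The reactant `C[C@H:5]1C[O:1][CH2:8][O:2]1` is a ring of five atoms: two oxygens, O1 and O2, are bridged by the methylene carbon C8, and O2 is also bonded to C5, the ring carbon that bears the methyl group. One more ring carbon links C5 to O1. The products are `C[C@H:5]1C[O:1]1`, a ring of three atoms, and `[O:2]=[CH2:8]`.

What has to happen to get from one drawing to the other? C5-O2 breaks. O1-C8 breaks as well. C5-O1 forms, and this new bond closes the small ring. C8-O2 gains double-bond character, which leaves C8 and O2 as the second product. The reacting atoms C5, O1, C8 and O2 form a ring of four atoms at the transition state.

The drawings leave several things open. Do the bonds change one after the other, and in which sequence? Where on the path does the transition state lie? How high is it?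

Before any number is taken at its word, its meaning has to be fixed. For the energies: barriers are counted from the minimum at the reactant end of the path; unless something else is named they are given in electronic energy, in the gas phase, at B3LYP-D3(BJ)/def2-SVP. For the bonds: by bond order is meant the Wiberg bond order in the IAO basis, by charge the IAO charge.

Now to the start of the stretch. The things to look at there are the distance between C5 and O1, which are not bonded in the reactant, and the two ring bonds that are to be given up. In the calculation, at 2% of the stretch of the path in which the bonds change the electronic energy at B3LYP-D3(BJ)/def2-SVP in the gas phase is 19.0 kcal/mol above the minimum at the reactant end of the path, with C5-O1 at 2.21 Å (bond order 0.04), C5-O2 at 1.67 Å (0.82), O1-C8 at 1.43 Å (0.93).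

The next thing a sceptic wants to know is the sequence. Two bonds meet at C5, the one to O2 and the one to O1. On these two the computed path is clear: along the path C5-O1 lags behind C5-O2. The two bonds that break are the other pair to ask about, and here along the path C5-O2 changes before O1-C8. How is that pinned down along the path? For the bond to O2, C5-O2 is half changed at 37% of the stretch of the path in which the bonds change.

Where, then, is the top? According to the calculation, the transition state comes at 57% of that stretch. What do the three bonds look like at that place? There, at 57% of the stretch of the path in which the bonds change the electronic energy at B3LYP-D3(BJ)/def2-SVP in the gas phase is 79.8 kcal/mol above the minimum at the reactant end of the path, with C5-O1 at 2.03 Å (bond order 0.43), C5-O2 at 2.58 Å (0.19), O1-C8 at 1.64 Å (0.60). Is this one continuous event? As computed, the path has a single stage.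

How high is the top? The path itself gives a barrier of 79.8 kcal/mol in electronic energy above the minimum at the reactant end of the path at B3LYP-D3(BJ)/def2-SVP in the gas phase. A single number from a single method deserves a check on the same geometry, and the check yields a barrier of 84.9 kcal/mol in electronic energy above the minimum at the reactant end of the path at ωB97M-V/def2-TZVP//B3LYP-D3(BJ)/def2-SVP in the gas phase.

What remains is the product end of the stretch. The things to look at are whether the small ring is closed at C5-O1, how far O2 stands from C5, and what is left between O1 and C8. The optimised path shows that at 100% of the stretch of the path in which the bonds change the electronic energy at B3LYP-D3(BJ)/def2-SVP in the gas phase is 45.1 kcal/mol above the minimum at the reactant end of the path, with C5-O1 at 1.49 Å (bond order 0.89), C5-O2 at 2.87 Å (0.00), O1-C8 at 2.10 Å (0.16).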